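`CC(=O)C(C)(C)[c:1]1[n:9][s:7][c:6](=O)[o:4]1>>CC(=O)C(C)(C)[C:1]#[N+:9][S-:7].O=[C:6]=[O:4]`

`CC(C)(C1CCC1)[c:1]1[n:9][s:7][c:6](=O)[o:4]1>>CC(C)(C1CCC1)[C:1]#[N+:9][S-:7].O=[C:6]=[O:4]`

As drawn, from left to right, either reaction is a loss of carbon dioxide from a 1,3,4-oxathiazol-2-one to a nitrile sulfide.

The single change between the two structures is one group on the carbon attached to C1: the acetyl member carries an acetyl group there, the cyclobutyl member a cyclobutyl group, a ring of four carbons. In both members that carbon also bears two methyl groups. Each molecule is built around the same ring of five atoms, joined in the order C1, N9, S7, C6, O4, with O4 bonded back to C1. C6 carries a carbonyl oxygen outside the ring. In both reactions C1-O4 breaks and S7-C6 breaks, and no bond forms between atoms that were apart. C6-O4 rises to a double bond, and C1-N9 is drawn as a triple bond on the product side. The changed group stands outside the ring, on the carbon next to C1; that one carbon separates the group from C1. The products are carbon dioxide, built from C6, O4 and the carbonyl oxygen, and a nitrile sulfide, in which N9 bears a formal positive charge and S7 a formal negative charge, with the substituted carbon still on C1.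

Two barriers that lie 1.0 kcal/mol or less apart count as too close to call; electronic energy and the level B3LYP-D3(BJ)/def2-SVP apply to every barrier here; the two barriers have the same kind of zero: the reactant at its lowest located minimum; both media use one set of geometries, optimised in the gas phase.

In the gas phase one finds a barrier of 32.1 kcal/mol for the acetyl member and of 31.1 kcal/mol for the cyclobutyl member; with 1.0 kcal/mol between the two, the barriers are too close to call.

In a conductor-like polarizable continuum model of toluene, the acetyl member has a barrier of 31.3 kcal/mol and the cyclobutyl member one of 30.1 kcal/mol; the cyclobutyl member's is the lower by 1.2 kcal/mol.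

The acetyl member's barrier moves by -0.8 kcal/mol from the gas phase to the conductor-like model of toluene, the cyclobutyl member's by -1.0 kcal/mol; the gap, the cyclobutyl member's barrier less the acetyl member's, goes from -1.0 kcal/mol to -1.2 kcal/mol: a move of 0.2 kcal/mol.

Across 189 counted pairs of 157 reactions in this class, a single barrier moves by a median of 0.5 kcal/mol, the gap of a pair by a median of 0.3 kcal/mol, signs left aside; eight of ten gaps stay within 0.6 kcal/mol; where the gap is called in the gas phase, in 73 pairs, the order holds in the conductor-like model of toluene in 63, turns in none and is too close to call in 10; the count takes in this pair too.

With a further pair of the class in view, take the gap in the gas phase as the estimate of the gap in the conductor-like model of toluene, usually to within 0.6 kcal/mol; against a gap's 0.3 kcal/mol, a barrier's own median move is 0.5 kcal/mol: more, but not twice as much; what is counted is what the change of medium does to a pair's gap, not the error of the continuum model.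

Worked on this pair: a move of 0.2 kcal/mol, within the allowance of 0.6 kcal/mol; the order of the two is too close to call in the gas phase and called in the conductor-like model of toluene, with the cyclobutyl member the lower.

How often such an estimate holds was counted on some computed cases of the class; for further cases it may hold less often.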